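I start with what is drawn: `COC(=O)[c:6]1c(=O)o[cH:2][cH:4][cH:5]1.C/[CH:7]=[CH:9]/Cl>>COC(=O)[C@:6]12C(=O)O[C@H:2]([CH:4]=[CH:5]1)[C@@H:7](C)[C@@H:9]2Cl`. C6 carries the ester group and is bonded to the ring carbonyl carbon. C2 is bonded to the ring oxygen. C7 carries the methyl group. C9 carries the chlorine. Two bonds form, C6-C9 and C2-C7. C5-C4 rises to a double bond. C6-C5 drops to a single bond. C4-C2 drops to a single bond. C9-C7 drops to a single bond. C6 ends up quaternary, with the ester group and the lactone carbonyl both on it.

The step drawn here, read from left to right, is a Diels-Alder reaction of a 2-pyrone with an alkene.

Before any number, I ask what one would expect from the structures alone. The forecaster reasoned that the lactone carbonyl and the ester group would withdraw electron density from the pyrone. It reasoned that the alkene would have to supply the electrons. It judged that the chlorine and the methyl group would be weak donors, so the electronic match would be modest. It expected the pyrone to sacrifice cyclic delocalization on the way to the transition state. It concluded that both factors would push the barrier upward. The forecaster reasoned that two new sigma bonds replacing two pi bonds would release energy. It expected the lost delocalization and the new bicyclic framework to erode that gain.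

Now I fix my terms. The level is ωB97M-V/def2-TZVP//B3LYP-D3(BJ)/def2-SVP in the gas phase and the energies are given in electronic energy, unless something else is named; a barrier is counted from the separated molecules. The calculation places the climb at a barrier of 20.0 kcal/mol in electronic energy above the separated molecules at ωB97M-V/def2-TZVP//B3LYP-D3(BJ)/def2-SVP in the gas phase. The blind forecast of 26.0 kcal/mol for the barrier in electronic energy above the separated molecules at ωB97M-V/def2-TZVP//B3LYP-D3(BJ)/def2-SVP in the gas phase was 6.0 kcal/mol too high.

That is only the bare electronic number, so I go through the kinds of energy one at a time. Zero-point energy is the vibrational energy that a molecule keeps even at absolute zero. With that term included I have a barrier of 21.5 kcal/mol in electronic energy with zero-point energy above the separated molecules at ωB97M-V/def2-TZVP//B3LYP-D3(BJ)/def2-SVP in the gas phase. Enthalpy is next, and I write down a barrier of 20.7 kcal/mol in enthalpy above the separated molecules at ωB97M-V/def2-TZVP//B3LYP-D3(BJ)/def2-SVP in the gas phase. Free energy comes after that, and the climb stands as a barrier of 35.5 kcal/mol in free energy (harmonic, 1 atm) above the separated molecules at ωB97M-V/def2-TZVP//B3LYP-D3(BJ)/def2-SVP in the gas phase. Now the low modes, where I take a barrier of 35.8 kcal/mol in free energy (low modes after Grimme, 1 atm) above the separated molecules at ωB97M-V/def2-TZVP//B3LYP-D3(BJ)/def2-SVP in the gas phase. I change the standard state and reach a barrier of 33.6 kcal/mol in free energy (harmonic, 1 M) above the separated molecules at ωB97M-V/def2-TZVP//B3LYP-D3(BJ)/def2-SVP in the gas phase. The low-mode version of that gives me a barrier of 33.9 kcal/mol in free energy (low modes after Grimme, 1 M) above the separated molecules at ωB97M-V/def2-TZVP//B3LYP-D3(BJ)/def2-SVP in the gas phase.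

Next I settle the starting point. Two zeros are open to me: the separated molecules and the complex of the two partners. Counted from the complex of the two partners the barrier in electronic energy at B3LYP-D3(BJ)/def2-SVP in the gas phase is 10.3 kcal/mol higher than counted from the separated molecules. Keep basis-set superposition in mind: with a double-zeta basis, partners that sit close use each other's basis functions, so the complex and the saddle point both come out a few kcal/mol too low relative to the separated molecules. Now I count from the complex itself. The computed climb from there is a barrier of 27.4 kcal/mol in electronic energy above the complex of the two partners at ωB97M-V/def2-TZVP//B3LYP-D3(BJ)/def2-SVP in the gas phase. In free energy I note a barrier of 31.0 kcal/mol in free energy (harmonic, 1 atm) above the complex of the two partners at ωB97M-V/def2-TZVP//B3LYP-D3(BJ)/def2-SVP in the gas phase.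

One question remains: where does the step lead? I find a reaction energy of -24.4 kcal/mol in electronic energy between the minima at the two ends of the path at ωB97M-V/def2-TZVP//B3LYP-D3(BJ)/def2-SVP in the gas phase. I also note a reaction energy of -16.2 kcal/mol in electronic energy between the minima at the two ends of the path at B3LYP-D3(BJ)/def2-SVP in the gas phase. I end on a reaction energy of -31.7 kcal/mol in electronic energy between the separate, relaxed molecules of the two sides at ωB97M-V/def2-TZVP//B3LYP-D3(BJ)/def2-SVP in the gas phase. The blind forecast of -17.0 kcal/mol for the reaction energy in electronic energy between the separate, relaxed molecules of the two sides at ωB97M-V/def2-TZVP//B3LYP-D3(BJ)/def2-SVP in the gas phase was 14.7 kcal/mol too high.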